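The methyl member: `C[CH:2]=[C:3]=O.CC(C)(C)OC[CH:9]=[O:5]>>CC(C)(C)OC[C@@H:9]1[C@H:2](C)[C:3](=O)[O:5]1`

The fluoro member: `O=[C:3]=[CH:2]F.CC(C)(C)OC[CH:9]=[O:5]>>CC(C)(C)OC[C@H:9]1[C@@H:2](F)[C:3](=O)[O:5]1`

One class holds both reactions shown: taken from left to right as drawn, either one is a [2+2] cycloaddition of a ketene with a carbonyl compound to a beta-lactone.

The same aldehyde stands on the left-hand side of both reactions: C9 is double-bonded to O5 and carries a hydrogen and the tert-butoxymethyl group. Its partner on that side is a ketene, in which C2 is double-bonded to C3 and C3 is double-bonded to an oxygen atom. On the right-hand side of each reaction stands one molecule, built on a four-membered ring of C2, C3, O5 and C9. Two bonds are new there, the same in the methyl member and the fluoro member: C2-C9 forms between the two carbon atoms, and C3-O5 forms between the ketene carbon C3 and the aldehyde oxygen. No pair of bonded atoms comes apart: C2-C3 drops to a single bond, and C9-O5 drops to a single bond. C2 and C9 are stereocentres in each product, drawn with a defined configuration. The one group that is changed is a methyl group in the methyl member and a fluorine atom in the fluoro member. On both sides it sits on C2, an atom whose bonds change: on the left-hand side at the end of the ketene, beside a hydrogen; on the right-hand side on the ring, bonded to C3 and C9.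

A difference of 1.0 kcal/mol or less is too close to call; above that, the lower reaction energy is the more negative or less positive one; the four numbers rest on the structures optimised at B3LYP-D3(BJ)/def2-SVP; right-hand side less left-hand side, taken between the separate, relaxed molecules of the two sides: that is either member's reaction energy; what is compared throughout is the electronic reaction energy in the gas phase. The methyl member's reaction energy at B3LYP-D3(BJ)/def2-SVP amounts to -35.8 kcal/mol, the fluoro member's to -46.6 kcal/mol, so that the fluoro member lies 10.8 kcal/mol lower. At ωB97M-V/def2-TZVP the methyl member shows a reaction energy of -36.3 kcal/mol, the fluoro member one of -46.8 kcal/mol; the difference comes to 10.5 kcal/mol, and the lower value belongs to the fluoro member. On paper, the fluoro member's reaction forwards and the methyl member's backwards add up to an exchange, whose energy is the fluoro member's reaction energy less the methyl member's. Between B3LYP-D3(BJ)/def2-SVP and ωB97M-V/def2-TZVP the shifts in reaction energy are -0.5 kcal/mol for the methyl member, -0.2 kcal/mol for the fluoro member: the difference goes from -10.8 kcal/mol to -10.5 kcal/mol, a change of 0.3 kcal/mol. In this class, where 461 pairs of 357 reactions are counted, one reaction energy shifts by 0.8 kcal/mol and a pair's difference by 0.4 kcal/mol (median sizes); in eight pairs out of ten the difference changes by 0.9 kcal/mol at most; for the 393 pairs that can be ranked at B3LYP-D3(BJ)/def2-SVP, the ranking at ωB97M-V/def2-TZVP is the same in 382, reversed in none and too close to call in 11; this pair is part of that count. Looking ahead to the next pair of this class, the difference at ωB97M-V/def2-TZVP can be put equal to the one at B3LYP-D3(BJ)/def2-SVP, a rule that is off by 0.9 kcal/mol or less eight times out of ten; the lower member stays the lower in 382 of 393 pairs that can be ranked; one reaction energy alone shifts by 0.8 kcal/mol in the median, at least double the 0.4 kcal/mol of a difference; what is measured is the change of level, not the error of either level. In this pair the difference changes by 0.3 kcal/mol, within the rule's 0.9 kcal/mol; and the fluoro member keeps the lower reaction energy from B3LYP-D3(BJ)/def2-SVP to ωB97M-V/def2-TZVP.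

How often such an estimate holds was counted on some computed cases of the class; for further cases it may hold less often.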